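In `C[c:7]1[n:9][n:8][cH:10][n:1][n:11]1` the six-membered ring holds four nitrogens and two carbons. C7 carries a methyl group and stands between N9 and N11, while C10 carries a hydrogen and stands between N8 and N1. In `[CH2:6]=[CH:5]C(=O)NC` the amide group sits on C5, and C6 is the bare methylene end of the carbon-carbon double bond. Drawn with labels on the reacting atoms, the step is `C[c:7]1[n:9][n:8][cH:10][n:1][n:11]1.CNC(=O)[CH:5]=[CH2:6]>>CNC(=O)[C@@H:5]1[C@@:7]2(C)[N:9]=[N:8][C@H:10]([N:1]=[N:11]2)[CH2:6]1`.

As drawn, from left to right, this step is a Diels-Alder reaction of an azine with an alkene.

Which bonds have to change? C7-C5 forms and C10-C6 forms: each ring carbon is tied to one alkene carbon. C5-C6 drops to a single bond. The ring bonds C7-N11, C7-N9, N1-C10 and N8-C10 drop to single bonds, and N11-N1 and N9-N8 rise to double bonds. In the adduct as drawn, C7 and C10 are joined by three bridges of two atoms each: N9 and N8, N11 and N1, C5 and C6. C7 keeps its methyl group and C5 its amide group. The path followed here is the one whose saddle point has the amide carbonyl group s-trans to the reacting C5-C6 double bond.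

Which of the two new bonds should lead? The forecaster reasoned that the two open ends C10 and C6 would make the first contact. It reasoned that C10 would be the more electrophilic end, and it mistook C6 for the more nucleophilic one, though the amide group makes C6 the electrophilic end of the alkene. On that premise it reasoned that C7-C5 would trail because the methyl-bearing C7 and the amide-bearing C5 would be less well matched. It concluded that C10-C6 would change before C7-C5. The forecaster expected a single stage with no intermediate.

How high should the climb be? The forecaster thought that an amide-bearing alkene would be only a fair match for a nitrogen-rich ring. It reasoned that the methyl group would raise the ring's reactive orbital slightly and make the reaction a bit harder.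

Where should the top of the climb lie? The forecaster expected it roughly midway along the path. It argued that the reaction should release energy at the adduct stage and that the two bonds should form unevenly.

With these expectations laid out, the calculation takes over. Energies are given in electronic energy at B3LYP-D3(BJ)/def2-SVP in the gas phase, unless something else is named, and a barrier is counted from the complex of the two partners. The bond orders are of Wiberg's kind, in the IAO basis.

How far apart are the carbons that have to join near the reactant end of the path? At 1% of the stretch of the path in which the bonds change the electronic energy at B3LYP-D3(BJ)/def2-SVP in the gas phase is 5.3 kcal/mol above the complex of the two partners, with C7-C5 at 2.70 Å (bond order 0.05), C10-C6 at 2.62 Å (0.06).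

How high is the saddle point that the path has to cross? The calculation gives a barrier of 16.1 kcal/mol in electronic energy above the complex of the two partners at B3LYP-D3(BJ)/def2-SVP in the gas phase. Beside it stands a barrier of 18.1 kcal/mol in electronic energy above the complex of the two partners at ωB97M-V/def2-TZVP//B3LYP-D3(BJ)/def2-SVP in the gas phase. The blind forecast of 22.0 kcal/mol for the barrier in electronic energy above the complex of the two partners at B3LYP-D3(BJ)/def2-SVP in the gas phase came out 5.9 kcal/mol too high.

Where on the path does that saddle point lie? The transition state comes at 53% of the stretch of the path in which the bonds change. The blind forecast that the transition state would be central holds: judged by how far the bond changes have come, the transition state is central.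

Do the two new bonds move as one, or one after the other? Each of them has a point at which it stands midway through its change. C10-C6 reaches half of its change at 56% of the stretch of the path in which the bonds change. C7-C5 reaches half of its change at 64% of that stretch. The blind forecast that C10-C6 would change before C7-C5 along the path has the numbers leaning for it: they put C10-C6 ahead, though not by enough on every measure for a firm call. As for the profile of the whole path, the forecast that the path would run in one stage holds: along the path the bonds change in one stage.

What do the two carbon pairs look like near the close of the stretch? At 97% of the stretch of the path in which the bonds change the electronic energy at B3LYP-D3(BJ)/def2-SVP in the gas phase is 7.0 kcal/mol below the complex of the two partners, with C7-C5 at 1.75 Å (bond order 0.82), C10-C6 at 1.59 Å (0.91).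

The point at 97% of that stretch is not the path's end: its energy stands 7.2 kcal/mol above the minimum at the product end of the path. The calculation finds a reaction energy in electronic energy between the minima at the two ends of the path at B3LYP-D3(BJ)/def2-SVP in the gas phase that comes to -14.2 kcal/mol.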